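Look at the two structures before anything else: `[F-:9]` and `CC(=O)[CH2:6][Br:1]`. One is a bare anion, a single atom with a formal negative charge. The other is a ketone with a methyl group on one side of the carbonyl carbon and a methylene carbon, C6, on the other side. C6 carries two hydrogens and the bromine Br1, and the carbonyl group is its direct neighbour. For the names we will use, partner A is `[F-:9]`, which bears F9, and partner B is `CC(=O)[CH2:6][Br:1]`, which bears Br1 and C6.

What has to happen? F9-C6 forms and C6-Br1 breaks, and the bromine departs as an anion. The whole change plays out at one carbon atom.

What would you expect from the drawing alone? A forecaster who saw only the structures reasoned that the neighbouring carbonyl group would take up electron density from the entering and the leaving atom, so that the barrier should be lowered. The forecaster argued that the small anion would be strongly held by the medium, so that freeing it should add to the barrier again. For the geometry, it reasoned that the new bond should be only partly developed at the saddle point, and that the bond to bromine should be stretched by a limited fraction. The forecaster expected the bond to bromine to have given up a greater share of its bond order than the new bond would have won.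

Now to the optimised saddle point. Where do the two atoms stand around C6? The structure has lengths of 2.01 Å for F9-C6 and 2.37 Å for C6-Br1 at the transition state. For scale, the path has C6-Br1 at 2.00 Å at the reactant end of the path and F9-C6 at 1.40 Å at the product end of the path. On the bond to fluorine, the blind forecast of 2.05 Å for F9-C6 at the transition state is 0.04 Å longer than the calculated value and counts as a hit. The forecast of 2.45 Å for C6-Br1 is 0.08 Å longer than the calculated value and counts as a hit.

How far has each bond come? One convention is needed here: charges are IAO charges and bond orders are Wiberg bond orders in the IAO basis, at B3LYP-D3(BJ)/ma-def2-SVP (with p functions on hydrogen). With that in hand, F9-C6 has covered 30% of the way to its product bond order at the transition state, and C6-Br1 has covered 41% of the way to its product bond order. As to which of the two has the advantage, the blind forecast that C6-Br1 would be further along than F9-C6 at the transition state has the numbers leaning in its favour: they put C6-Br1 ahead, though not by enough on every measure for a firm call. Where between the two ends does the saddle point lie? In the calculation, this is an early transition state, and the path has a single stage.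

Only now do we ask about energy, and you need the bookkeeping for it: barriers are counted from the separated molecules; the geometries were optimised in that medium too; unless something else is named they are given in electronic energy, in a conductor-like polarizable continuum model of acetonitrile, at ωB97M-V/def2-TZVP//B3LYP-D3(BJ)/ma-def2-SVP (with p functions on hydrogen). How high is the climb? The calculation gives a -0.1 kcal/mol barrier in electronic energy above the separated molecules at ωB97M-V/def2-TZVP//B3LYP-D3(BJ)/ma-def2-SVP (with p functions on hydrogen) in a conductor-like polarizable continuum model of acetonitrile. Where does the step end? The two sides are linked by a -31.2 kcal/mol reaction energy in electronic energy between the separate, relaxed molecules of the two sides at ωB97M-V/def2-TZVP//B3LYP-D3(BJ)/ma-def2-SVP (with p functions on hydrogen) in a conductor-like polarizable continuum model of acetonitrile. For the height of the climb, the blind forecast of 11.0 kcal/mol for the barrier in electronic energy above the separated molecules at ωB97M-V/def2-TZVP//B3LYP-D3(BJ)/ma-def2-SVP (with p functions on hydrogen) in a conductor-like polarizable continuum model of acetonitrile lies 11.1 kcal/mol over the calculated value.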